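`Fc1c(F)c(F)[c:1](/[CH:3]=[CH:8]/[CH+][CH:4]=[CH2:9])c(F)c1F>>Fc1c(F)c(F)[c:1]([C@@H:3]2[CH2:9][CH+:4]C=[CH:8]2)c(F)c1F`

`FC(F)(F)/[CH:3]=[CH:8]/[CH+][CH:4]=[CH2:9]>>FC(F)(F)[C@H:3]1[CH2:9][CH+:4]C=[CH:8]1`

Read from left to right, both reactions drawn here are of one class: each is a 4 pi electrocyclic ring closure of a pentadienyl cation.

Same in the pentafluorophenyl member and the trifluoromethyl member: an open chain of five carbons, running C3, C8, an unlabelled middle carbon, C4, C9, with the formal positive charge drawn on that middle carbon. C8-C3 is drawn double on one side of it, and C9-C4 is drawn double on the other. C9 is a bare methylene end; C3 carries one hydrogen and the varied group.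

The two chain ends join: C9-C3 forms, and that is the one new bond in each reaction. As drawn, no bond breaks outright. C8-C3 drops to a single bond, and C9-C4 drops to a single bond.

The one change is the group on C3. In the pentafluorophenyl member it is a benzene ring with five fluorines, attached through its ring carbon C1. In the trifluoromethyl member it is a carbon bearing three fluorines. In both, the group sits directly on C3, an atom that gains a bond, and stays outside the new ring.

The products are cyclopentenyl cations. The five-membered ring is made up of C3, C9, C4, the middle carbon and C8. The formal charge is now drawn on C4, and the middle carbon carries a double bond inside the ring. C9 is a ring methylene, and C3 is a stereocentre bearing hydrogen, the group, C9 and C8.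

The energies at both levels rest on the geometries optimised at B3LYP-D3(BJ)/def2-SVP; every barrier below is an electronic energy in the gas phase; at 1.0 kcal/mol or less a gap counts as too close to call; for either member a barrier is the height above the reactant at its lowest located minimum.

At M06-2X/def2-TZVP one finds a barrier of 15.7 kcal/mol for the pentafluorophenyl member and of 11.2 kcal/mol for the trifluoromethyl member; the gap is 4.5 kcal/mol, and the lower barrier is the trifluoromethyl member's.

At ωB97M-V/def2-TZVP the calculation gives 13.6 kcal/mol for the pentafluorophenyl member and 10.0 kcal/mol for the trifluoromethyl member; the trifluoromethyl member's is the lower by 3.6 kcal/mol.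

With the change of level the pentafluorophenyl member's barrier moves by -2.1 kcal/mol and the trifluoromethyl member's by -1.2 kcal/mol; the gap, the trifluoromethyl member's barrier less the pentafluorophenyl member's, goes from -4.5 kcal/mol to -3.6 kcal/mol: a move of 0.9 kcal/mol.

With 44 pairs of 31 reactions of this class counted, by size, the median move is 0.9 kcal/mol for a barrier and 0.2 kcal/mol for a gap, and eight gaps of ten move by 0.4 kcal/mol or less; among the 39 pairs with a called gap at M06-2X/def2-TZVP the order is the same at ωB97M-V/def2-TZVP for 37, the other way round for none and too close to call for 2; this pair is among those counted.

When a further pair of the class is taken up, what the gap is at M06-2X/def2-TZVP serves as the estimate at ωB97M-V/def2-TZVP, and 0.4 kcal/mol is what eight of ten keep within; the barriers themselves move at least twice as far: 0.9 kcal/mol in the median against 0.2 kcal/mol; none of these numbers says how accurate either level is.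

With 0.9 kcal/mol, the move of this pair's gap lies beyond the 0.4 kcal/mol that eight of ten keep; the order of the two holds, with the trifluoromethyl member the lower at M06-2X/def2-TZVP as at ωB97M-V/def2-TZVP.

How often such an estimate holds was counted on some computed cases of the class; for further cases it may hold less often.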